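At the reactant end of the path two species lie side by side: `C[O-:1]`, an anion whose formal negative charge is drawn on the oxygen O1, and `[CH3:4][Br:5]`, in which the carbon C4 carries three hydrogens and the bromine Br5. With labels the whole change is `C[O-:1].[CH3:4][Br:5]>>C[O:1][CH3:4].[Br-:5]`. At this end O1 has a single bonded neighbour, its own methyl carbon, and C4 has four.

What must change can be read off the two sides of the equation. O1-C4 forms. C4-Br5 breaks. The products are `C[O:1][CH3:4]`, where O1 now stands between two methyl groups, and `[Br-]`, which takes over the formal negative charge. No other bond of either species is drawn differently on the two sides.

That leaves several things open. How high does the energy go between the two ends? Where on the way does the highest point lie? How long are the two changing bonds at a given place on the path, and what bond order does each have there?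

Two conventions are needed to follow the path. For the energies, what follows is electronic energy at B3LYP-D3(BJ)/ma-def2-SVP (with p functions on hydrogen) in a conductor-like polarizable continuum model of acetonitrile wherever nothing else is named, with each barrier counted from the complex of the two partners; the geometries were optimised in that medium too. For the description of bonding, the charges are IAO charges and the bond orders are of Wiberg's kind, in the IAO basis.

Does the system pass through any resting place between the two ends? In the calculation, the path has a single stage.

Now to the molecule itself. The thing to look at is C4, with O1 on one hand and Br5 on the other: how long is each contact, and how much bond does each carry? The computed path shows that 24% into the stretch of the path in which the bonds change, the electronic energy at B3LYP-D3(BJ)/ma-def2-SVP (with p functions on hydrogen) in a conductor-like polarizable continuum model of acetonitrile stands at 3.1 kcal/mol above the complex of the two partners; O1-C4 is 2.50 Å long (bond order 0.11), C4-Br5 is 2.08 Å long (0.85).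

The next thing to look for is the top of the energy profile. Where does it lie in the stretch in which the bonds change? According to the calculation, the transition state comes at 38% of the stretch of the path in which the bonds change. Measured on the bonds themselves, judged by how far the bond changes have come, the transition state is early.

How high is that top? Along the path just followed, the system has to pass a 4.1 kcal/mol barrier in electronic energy above the complex of the two partners at B3LYP-D3(BJ)/ma-def2-SVP (with p functions on hydrogen) in a conductor-like polarizable continuum model of acetonitrile. A second energy evaluation on the same geometries gives a 5.2 kcal/mol barrier in electronic energy above the complex of the two partners at ωB97M-V/def2-TZVP//B3LYP-D3(BJ)/ma-def2-SVP (with p functions on hydrogen) in a conductor-like polarizable continuum model of acetonitrile.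

Where does each of the two bonds stand midway between its starting and its final bond order? For the bond to oxygen, O1-C4 reaches half of its change at 57% of the stretch of the path in which the bonds change. For the bond to bromine, C4-Br5 reaches half of its change at 51% of that stretch.

One place beyond the top remains worth a look, again with the eye on C4 and its two contacts and on the energy: 51% into the stretch of the path in which the bonds change, the electronic energy at B3LYP-D3(BJ)/ma-def2-SVP (with p functions on hydrogen) in a conductor-like polarizable continuum model of acetonitrile stands at 2.0 kcal/mol above the complex of the two partners; O1-C4 is 2.14 Å long (bond order 0.40), C4-Br5 is 2.36 Å long (0.50).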